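Which bonds change when this ketene meets this aldehyde, and what sits on the atoms that react? Take the reaction as drawn, `O=[C:5]=[CH:6]Br.CCC[CH:2]=[O:8]>>CCC[C@H:2]1[C@@H:6](Br)[C:5](=O)[O:8]1`. The step drawn here, read from left to right, is a [2+2] cycloaddition of a ketene with a carbonyl compound to a beta-lactone. In the ketene `O=[C:5]=[CH:6]Br`, C6 carries the bromine and one hydrogen and is double-bonded to C5, and C5 is double-bonded to the ketene oxygen as well. In the aldehyde `CCC[CH:2]=[O:8]`, C2 carries a straight propyl chain and one hydrogen and is double-bonded to O8. The product `CCC[C@@H:2]1[O:8][C:5](=O)[C@@H:6]1Br` has a four-membered ring. Two bonds are new on the product side: C6-C2 forms between carbon atoms of the two partners, and C5-O8 forms between the ketene carbon C5 and the aldehyde oxygen. No atom departs; C6-C5 drops to a single bond, and C2-O8 drops to a single bond. In the product, C2 and C6 are both drawn with a defined configuration.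

Each reaction energy is taken between the separate, relaxed molecules of the two sides; the energies are electronic, in the gas phase; both levels are run on one set of geometries, from B3LYP-D3(BJ)/def2-SVP. From B3LYP-D3(BJ)/def2-SVP to B3LYP-D3(BJ)/def2-TZVP this step's reaction energy goes from -35.7 kcal/mol to -30.5 kcal/mol: a shift of +5.2 kcal/mol. For this class (383 counted steps), the median shift is +6.3 kcal/mol, with eight of ten between +5.4 kcal/mol and +7.4 kcal/mol; this step is among those counted and lies under that span. For a further step in this class, add 6.3 kcal/mol to its reaction energy at B3LYP-D3(BJ)/def2-SVP to estimate the one at B3LYP-D3(BJ)/def2-TZVP, give or take 1.1 kcal/mol, that span's farthest reach from its median; the margin tells how well the one level can stand in for the other in this class, not how accurate either is. On this step: -35.7 kcal/mol plus 6.3 kcal/mol gives -29.4 kcal/mol; the value computed at B3LYP-D3(BJ)/def2-TZVP is -30.5 kcal/mol, 1.1 kcal/mol away, inside the margin; since the margin is the span's longer side, a step beyond the end nearer the median can still lie inside it.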